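The reaction `C[C@H]1[C@H](C(=O)N(C)C)[C@@H:7]2[CH:5]=[CH:1][C@H:2]1[C:9](=O)[O:3]2>>O=[C:9]=[O:3].C[C@H]1[C@H](C(=O)N(C)C)[CH:7]=[CH:5][CH:1]=[CH:2]1` has two bonds to break, C2-C9 and C7-O3, and it joins no atoms that were apart. The reactant contains a six-membered carbon ring with one carbon-carbon double bond. That double bond lies between C1 and C5. C1 is bonded to C2, C5 is bonded to C7, and two unlabelled ring carbons complete the ring between C2 and C7. The ring carbon next to C2 carries a methyl group, and the ring carbon next to C7 carries a dimethylamide group. C2 and C7 each bear one hydrogen, and a chain of two atoms links them: C9 sits on C2, O3 sits on C7, and C9 is bonded to O3 and carries a carbonyl oxygen. C9 and O3 leave with the carbonyl oxygen as carbon dioxide, in which O3-C9 rises to a double bond and C9 bears two doubly bonded oxygens. In the ring, C1-C5 drops to a single bond, while C2-C1 and C5-C7 each rise to a double bond. Each of C1, C2, C5 and C7 now carries one hydrogen and one double bond, and these four atoms form a diene within the ring. Of this reaction's class 42 reactions are computed by us and summarised on a card (the numbers of one class's reactions, counted together); each is, as drawn, a retro-Diels-Alder loss of carbon dioxide from the bicyclic adduct of a 2-pyrone and an alkene; all of them start from the adduct of a 2-pyrone and an (E)-1,2-disubstituted alkene. Electronic energies throughout, at ωB97M-V/def2-TZVP//B3LYP-D3(BJ)/def2-SVP in the gas phase; barriers are measured from the minimum at the reactant end of the path. The card's median barrier is 38.3 kcal/mol, and eight of ten of its barriers lie between 35.5 kcal/mol and 39.2 kcal/mol. On its own members, one left out at a time, the card's estimate errs by 1.2 kcal/mol on the mean and stays within two kcal/mol for 76% of them. For this reaction, left out of the count, the card says 38.3 kcal/mol. The barrier that the calculation finds for this reaction is 38.3 kcal/mol. This barrier lies inside the span in which eight of ten of the card's barriers lie. The estimate meets the calculated barrier to the tenth; the card's mean error is 1.2 kcal/mol. At the saddle point, for C2-C9 eight of ten of the card's reactions have 1.77 Å to 1.89 Å, the card estimates 1.79 Å, and the calculation gives 1.76 Å; for C7-O3 eight of ten of the card's reactions have 2.08 Å to 2.22 Å, the card estimates 2.18 Å, and the calculation gives 2.20 Å.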